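In `Cn1nnc(-c2ccc(-c3ccncc3)o2)n1` a methyl group sits on one ring nitrogen and a furan ring, itself bearing a pyridine ring, sits on the ring carbon. The ring has five atoms, one carbon and four nitrogens. With labels on the reacting atoms, the reaction as drawn is `C[n:4]1[n:8][n:9][c:3](-c2ccc(-c3ccncc3)o2)[n:6]1>>C[N-:4][N+:6]#[C:3]c1ccc(-c2ccncc2)o1.[N:8]#[N:9]`. The methyl group stands on N4, which is bonded to N6 and N8. The furan ring stands on C3, which is bonded to N6 and N9. N8 and N9 are bonded to each other. As drawn, from left to right, this step is a loss of dinitrogen from a 2,5-disubstituted tetrazole to a nitrile imine. Two bonds break, C3-N9 and N4-N8, and N8 and N9 leave as dinitrogen. C3, N6 and N4 stay joined in the nitrile imine, with the methyl group on N4 and the furan ring on C3.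

From the structures one would expect a costly step. The forecaster reasoned that the ring would give up its stabilization and that a high-energy dipole would form. The forecaster reasoned, mistakenly, that C3-N9 would be weaker than N4-N8, though the N-N bond is in fact the weaker of the two. The aryl group on C3 should delocalize the developing electron deficiency there. N4 should take up negative charge less readily as N4-N8 breaks. The forecaster concluded that C3-N9 would change before N4-N8. Dinitrogen should be a very good leaving fragment, yet the products should still lie above the reactant in electronic energy. The forecaster inferred that the transition state should resemble the products and should come late. The forecaster pictured a single stage with no intermediate.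

Following the path from the reactant end calls for a scale of energy and a scale of bond strength. Unless something else is named, an energy here is an electronic energy at B3LYP-D3(BJ)/def2-SVP in the gas phase, and a barrier is counted from the minimum at the reactant end of the path. By bond order is meant the Wiberg bond order in the IAO basis, by charge the IAO charge. The bonds to watch are C3-N9 and N4-N8. 3% into the stretch of the path in which the bonds change, the electronic energy at B3LYP-D3(BJ)/def2-SVP in the gas phase stands at 10.8 kcal/mol above the minimum at the reactant end of the path; C3-N9 is 1.38 Å long (bond order 1.25), N4-N8 is 1.46 Å long (1.15).

Do C3-N9 and N4-N8 change together or one after the other? The blind forecast that C3-N9 would change before N4-N8 along the path stays open: the calculation does not settle it.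

Where does the transition state lie? The transition state comes at 54% of the stretch of the path in which the bonds change. The blind forecast that the transition state would be late holds: judged by how far the bond changes have come at the transition state, 67% on average (under 40% early, over 60% late), the transition state is late; the per cent of the stretch says where it lies on the way, which is another measure.

How high is that point? The climb to it comes out as a barrier of 51.9 kcal/mol in electronic energy above the minimum at the reactant end of the path at ωB97M-V/def2-TZVP//B3LYP-D3(BJ)/def2-SVP in the gas phase. Beside it stands a barrier of 43.8 kcal/mol in electronic energy above the minimum at the reactant end of the path at B3LYP-D3(BJ)/def2-SVP in the gas phase. The blind forecast of 40.0 kcal/mol for the barrier in electronic energy above the minimum at the reactant end of the path at B3LYP-D3(BJ)/def2-SVP in the gas phase came out 3.8 kcal/mol too low.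

Beyond the transition state, C3-N9 and N4-N8 remain the bonds to read. 76% into the stretch of the path in which the bonds change, the electronic energy at B3LYP-D3(BJ)/def2-SVP in the gas phase stands at 37.8 kcal/mol above the minimum at the reactant end of the path; C3-N9 is 2.14 Å long (bond order 0.20), N4-N8 is 2.32 Å long (0.16). The point at 76% of that stretch is not the path's end: its energy stands 15.9 kcal/mol above the minimum at the product end of the path. The calculation finds a 21.9 kcal/mol reaction energy in electronic energy between the minima at the two ends of the path at B3LYP-D3(BJ)/def2-SVP in the gas phase. The blind forecast that the path would run in one stage holds: along the path the bonds change in one stage.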